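`O=[CH:6][C:9]1([CH3:3])CC1`

I start with the ring of reacting atoms at the saddle point: four atoms, C3, H3, C6 and C9, in the step `O=[CH:6][C:9]1([CH3:3])CC1>>C1C[C:9]1=[CH2:3].O=[CH2:6]`. Let me read the reactant. C9 belongs to a three-membered carbon ring. It also carries two groups: the methyl carbon C3 and the formyl carbon C6. H3 sits on C3.

Now the bookkeeping. C6-H3 forms. C3-H3 breaks. C9-C6 breaks. C3-C9 rises to a double bond. So one hydrogen moves from C3 to C6, the formyl group leaves C9 with that hydrogen, and the three-membered ring stays intact. I commit to that picture of the bonds.

Where do my geometries come from? The saddle point and the minima on both sides were optimised at B3LYP-D3(BJ)/def2-SVP. Every other level is a single point on those structures. I have two questions. How high is this saddle point? And how far does its number differ from level to level?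

The level is B3LYP-D3(BJ)/def2-SVP in the gas phase and the energies are given in electronic energy, unless something else is named; a barrier is counted from the minimum at the reactant end of the path. My reference for the height is a barrier in electronic energy above the minimum at the reactant end of the path at B3LYP-D3(BJ)/def2-SVP in the gas phase that comes to 89.8 kcal/mol. I keep the structures and take the next level, which brings a barrier in electronic energy above the minimum at the reactant end of the path at B3LYP/def2-SVP//B3LYP-D3(BJ)/def2-SVP in the gas phase that comes to 89.6 kcal/mol. The remaining level brings a barrier in electronic energy above the minimum at the reactant end of the path at M06-2X/def2-TZVP//B3LYP-D3(BJ)/def2-SVP in the gas phase that comes to 92.3 kcal/mol.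

Now I leave the saddle point and look at the two ends of the path. My reference here is a 43.1 kcal/mol reaction energy in electronic energy between the minima at the two ends of the path at B3LYP-D3(BJ)/def2-SVP in the gas phase. The next level brings a 42.2 kcal/mol reaction energy in electronic energy between the minima at the two ends of the path at B3LYP/def2-SVP//B3LYP-D3(BJ)/def2-SVP in the gas phase. The remaining level brings a 43.0 kcal/mol reaction energy in electronic energy between the minima at the two ends of the path at M06-2X/def2-TZVP//B3LYP-D3(BJ)/def2-SVP in the gas phase.

I go back to the barrier and take the shifts, one at a time. The dispersion term comes up for inspection now. At B3LYP-D3(BJ)/def2-SVP, in electronic energy, the D3(BJ) dispersion term moves the barrier, counted from the minimum at the reactant end of the path, by 0.2 kcal/mol, which counts as about the same. One shift is left on my list, and it belongs to the remaining level. Set against B3LYP-D3(BJ)/def2-SVP, M06-2X/def2-TZVP//B3LYP-D3(BJ)/def2-SVP raises the barrier, counted from the minimum at the reactant end of the path, by 2.4 kcal/mol, both in electronic energy in the gas phase.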